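Look at this step with me: `N#Cc1ccc(-[c:7]2[n:2][n:1](C3CC3)[c:4](=O)[o:9]2)cc1>>N#Cc1ccc([C:7]#[N+:2][N-:1]C2CC2)cc1.O=[C:4]=[O:9]`. What strikes you when you see only these structures? The forecaster's first thought was that carbon dioxide should be a very stable product and that the nitrile imine should be a high-energy one, with charge separated across N2 and N1.

The step drawn here, read from left to right, is a loss of carbon dioxide from a 1,3,4-oxadiazol-2(3H)-one to a nitrile imine.

Now read the left side. The ring has five atoms: C7, N2, N1, C4 and O9. C7 carries the aryl group with its para cyano group, N1 carries the cyclopropyl group, and C4 carries the exocyclic oxygen. Two bonds must break, C7-O9 and N1-C4. C4 leaves with its two oxygens as carbon dioxide, while C7, N2 and N1 stay joined as a chain, drawn on the right with a positive N2 and a negative N1.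

What comes of the energy? The forecaster reasoned that the ring should give up some delocalization of its own, and that the step should therefore be uphill in electronic energy. The forecaster concluded that the transition state should be late, with both breaking bonds long. How high should the climb be? The forecaster argued from this mismatch of products to a single figure for the barrier.

Which bond should go further? The forecaster reasoned that the aryl group would stabilize positive character growing at C7 as C7-O9 lengthened. It thought the para cyano group should temper that somewhat. It judged that amide-like double-bond character should hold N1-C4 back. It expected C7-O9 to be stretched further than N1-C4, and it guessed a length for each.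

Now to the calculation. Unless something else is named, an energy here is an electronic energy at ωB97M-V/def2-TZVP on geometries from B3LYP-D3(BJ)/def2-SVP in the gas phase and a barrier is counted from the reactant at its lowest located minimum. Start with the two sides of the step, where the calculation gives a reaction energy of 53.2 kcal/mol in electronic energy between the separate, relaxed molecules of the two sides at ωB97M-V/def2-TZVP//B3LYP-D3(BJ)/def2-SVP in the gas phase. The climb to the saddle point then comes out as a 63.1 kcal/mol barrier in electronic energy above the reactant at its lowest located minimum at ωB97M-V/def2-TZVP//B3LYP-D3(BJ)/def2-SVP in the gas phase. The blind forecast of 40.0 kcal/mol for the barrier in electronic energy above the reactant at its lowest located minimum at ωB97M-V/def2-TZVP//B3LYP-D3(BJ)/def2-SVP in the gas phase lies 23.1 kcal/mol under the calculated value.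

Next, the geometry. You begin from C7-O9 at 1.36 Å at the reactant end of the path and N1-C4 at 1.38 Å. The optimised saddle point has C7-O9 at 2.44 Å at the transition state. The forecast of 2.05 Å for C7-O9 is 0.39 Å shorter than the calculated value. Its other breaking bond stands with N1-C4 at 1.70 Å. The forecast of 1.85 Å for N1-C4 is 0.15 Å longer than the calculated value and counts as a hit.

How far have the bonds come? The charges are IAO charges and the bond orders are of Wiberg's kind, in the IAO basis, at B3LYP-D3(BJ)/def2-SVP. The two breaking bonds show a C7-O9 bond order of 0.13 at the transition state and an N1-C4 bond order of 0.57. Inside the fragments you find a C7-N2 bond order of 2.16, a C4-O9 bond order of 1.59 and an N2-N1 bond order of 1.30. What about the ring oxygen? The calculation has O9 with a charge of -0.31 e at the reactant end of the path and O9 with a charge of -0.51 e at the transition state. Look at the nitrogen end too, with N1 with a charge of -0.05 e at the reactant end of the path and N1 with a charge of -0.11 e at the transition state. Now put the bond orders on a scale: C7-O9 has made 88% of its change in bond order, and N1-C4 has made 50% of its change in bond order. The two breaking bonds have made 69% of their change in bond order on average. The blind forecast that the transition state would be late holds: the saddle point is late.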